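Before any barrier is quoted, what has to happen? Between `FC(F)(F)/[CH:4]=[CH:2]/[CH:6]=[CH2:5]` and `C1CC1[CH:8]=[O:9]` two bonds are made: C4-C8 forms and C5-O9 forms. No bond is broken outright. C4-C2 drops to a single bond, C6-C5 drops to a single bond, C8-O9 drops to a single bond, and C2-C6 rises to a double bond. The product is `FC(F)(F)[C@@H:4]1[CH:2]=[CH:6][CH2:5][O:9][C@@H:8]1C1CC1`, a ring that carries the trifluoromethyl group on C4 and the cyclopropyl group on C8. At the saddle point the reacting atoms form a ring of six atoms, and the approach is endo.

How high is the climb? That question is incomplete until its terms are fixed. Here the level is ωB97M-V/def2-TZVP//B3LYP-D3(BJ)/def2-SVP in the gas phase and the energies are given in electronic energy, unless something else is named; a barrier is counted from the separated molecules. With these terms the saddle point has a barrier of 27.6 kcal/mol in electronic energy above the separated molecules at ωB97M-V/def2-TZVP//B3LYP-D3(BJ)/def2-SVP in the gas phase.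

What does the vibrational ground state do to this number? In the calculation, going from electronic energy to electronic energy with zero-point energy at B3LYP-D3(BJ)/def2-SVP in the gas phase raises the barrier, counted from the separated molecules, by 2.0 kcal/mol. And the thermal terms of the enthalpy? Here going from electronic energy to enthalpy at B3LYP-D3(BJ)/def2-SVP in the gas phase moves the barrier, counted from the separated molecules, by 0.9 kcal/mol, which counts as about the same. What of the free energy, which counts two molecules becoming one? The same saddle point then shows a barrier of 43.7 kcal/mol in free energy (harmonic, 1 atm) above the separated molecules at ωB97M-V/def2-TZVP//B3LYP-D3(BJ)/def2-SVP in the gas phase. Does the handling of the low vibrations matter? With that treatment the computed value is a barrier of 44.0 kcal/mol in free energy (low modes after Grimme, 1 atm) above the separated molecules at ωB97M-V/def2-TZVP//B3LYP-D3(BJ)/def2-SVP in the gas phase.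

One convention is still open. The standard state of a free energy for dissolved species is a fixed reference concentration for every species, in place of the reference pressure used for a gas. Referred to that concentration, the step has a barrier of 41.8 kcal/mol in free energy (harmonic, 1 M) above the separated molecules at ωB97M-V/def2-TZVP//B3LYP-D3(BJ)/def2-SVP in the gas phase, and with both changes at once it has a barrier of 42.1 kcal/mol in free energy (low modes after Grimme, 1 M) above the separated molecules at ωB97M-V/def2-TZVP//B3LYP-D3(BJ)/def2-SVP in the gas phase.

What remains is the method, with the structures kept as they are. Side by side, on the geometries optimised at B3LYP-D3(BJ)/def2-SVP, the saddle point's and those of the minima on both sides, the barrier in electronic energy above the separated molecules in the gas phase comes to 21.7 kcal/mol at B3LYP-D3(BJ)/def2-SVP, 27.1 kcal/mol at B3LYP-D3(BJ)/def2-TZVP, 23.3 kcal/mol at M06-2X/6-31G(d), 29.4 kcal/mol at ωB97X-D/def2-TZVP and 27.6 kcal/mol at ωB97M-V/def2-TZVP. Which shifts against the method of the geometries does this imply? As for the basis alone, in electronic energy in the gas phase, the change from B3LYP-D3(BJ)/def2-SVP to B3LYP-D3(BJ)/def2-TZVP//B3LYP-D3(BJ)/def2-SVP raises the barrier, counted from the separated molecules, by 5.4 kcal/mol. With another functional, in electronic energy in the gas phase, the change from B3LYP-D3(BJ)/def2-SVP to M06-2X/6-31G(d)//B3LYP-D3(BJ)/def2-SVP raises the barrier, counted from the separated molecules, by 1.6 kcal/mol. Finally, in electronic energy in the gas phase, the change from B3LYP-D3(BJ)/def2-SVP to ωB97X-D/def2-TZVP//B3LYP-D3(BJ)/def2-SVP raises the barrier, counted from the separated molecules, by 7.7 kcal/mol.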